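`CCC(=O)[C@H:9]1[CH2:5][C:3](C(F)(F)F)=[N:2]1>>CCC(=O)/[CH:9]=[N:2]/[C:3](C(F)(F)F)=[CH2:5]`

`Fc1c(F)c(F)c([C@@H:9]2[CH2:5][C:3](C(F)(F)F)=[N:2]2)c(F)c1F>>Fc1c(F)c(F)c(/[CH:9]=[N:2]/[C:3](C(F)(F)F)=[CH2:5])c(F)c1F`

The two reactions drawn here belong to one class: read from left to right, each is a four-electron ring opening of a 1-azetine.

One group is swapped between the two structures: the group on C9, which is a propanoyl group in the propanoyl member and a pentafluorophenyl ring in the pentafluorophenyl member. Everything else in the drawings is identical, except that C9 is drawn with opposite handedness in the two starting materials, which does not affect the barriers. Each starting material is a four-membered ring of one nitrogen and three carbons. Going round it, the atoms run N2, C3, C5, C9 and back to N2. N2 and C3 share a double bond, C3 carries a trifluoromethyl group, C5 is a plain methylene, and C9 is a stereocentre carrying one hydrogen plus the varied group. In the propanoyl member, C9 is joined to a ketone carbonyl carbon, with an ethyl chain beyond it. In the pentafluorophenyl member, C9 is joined to a carbon of a benzene ring whose other five carbons each hold a fluorine.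

In both reactions one bond breaks and none forms: C5-C9 breaks and the ring opens. N2-C9 rises to a double bond, C5-C3 rises to a double bond, and C3-N2 drops to a single bond. C9, the atom holding the varied group, is one end of the breaking bond. The products are open chains: C9 keeps its hydrogen and the varied group and is double-bonded to N2, N2 is singly bonded to C3, and C3 keeps the trifluoromethyl group and is double-bonded to C5, a terminal methylene.

The two barriers have one kind of zero: the reactant at its lowest located minimum; one set of geometries, from B3LYP-D3(BJ)/def2-SVP, serves both levels; gaps of 1.0 kcal/mol or less are left uncalled; all barriers here are electronic energies in the gas phase.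

At B3LYP/def2-SVP the calculation gives 31.8 kcal/mol for the propanoyl member and 28.6 kcal/mol for the pentafluorophenyl member; the pentafluorophenyl member's is the lower by 3.2 kcal/mol.

For the propanoyl member the barrier at B3LYP-D3(BJ)/def2-SVP is 31.7 kcal/mol, for the pentafluorophenyl member it is 28.8 kcal/mol; the gap is 2.9 kcal/mol, and the lower barrier is the pentafluorophenyl member's.

With the change of level the propanoyl member's barrier moves by -0.1 kcal/mol and the pentafluorophenyl member's by +0.2 kcal/mol; taken as the pentafluorophenyl member's barrier less the propanoyl member's, the gap is -3.2 kcal/mol at B3LYP/def2-SVP and -2.9 kcal/mol at B3LYP-D3(BJ)/def2-SVP, a move of 0.3 kcal/mol.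

Across 399 counted pairs of 336 reactions in this class, a single barrier moves by a median of 0.3 kcal/mol, the gap of a pair by a median of 0.2 kcal/mol, signs left aside; eight of ten gaps keep within 0.8 kcal/mol; where the gap is called at B3LYP/def2-SVP, in 266 pairs, the order holds at B3LYP-D3(BJ)/def2-SVP in 254, turns in none and is too close to call in 12; the count holds this pair too.

With a further pair of the class in view, the gap at B3LYP/def2-SVP stands for the gap at B3LYP-D3(BJ)/def2-SVP, give or take 0.8 kcal/mol in eight cases of ten; a single barrier moves further, though by less than twice as much: 0.3 kcal/mol in the median against 0.2 kcal/mol; these numbers are on the change of level alone, not on how true either level is.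

Here the gap moves by 0.3 kcal/mol and so lies within the 0.8 kcal/mol that eight of ten keep; and the order stands: the lower barrier is the pentafluorophenyl member's at B3LYP/def2-SVP and at B3LYP-D3(BJ)/def2-SVP.

How often such an estimate holds was counted on some computed cases of the class; for further cases it may hold less often.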